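In `CC(C)(C)/[CH:2]=[CH:6]/[CH2:5][S@@+:9](C)[CH2-:7]>>CC(C)(C)[C@@H:2]([CH2:7][S:9]C)[CH:6]=[CH2:5]`, a tert-butyl group sits on C2, one end of the double bond between C2 and C6, and C2 also carries one hydrogen. Next to C6 stands the methylene carbon C5, which is bonded to the sulfur S9. S9 carries a formal positive charge and a methyl group, and its third substituent is C7, a methylene carbon with a formal negative charge. The two formal charges stand on neighbouring atoms of one neutral molecule. As drawn, from left to right, this step is a [2,3]-sigmatropic rearrangement of an allylic sulfonium or ammonium ylide. C2-C7 forms, joining the negatively charged methylene carbon to the carbon that bears the tert-butyl group, and C5-S9 breaks. C2-C6 drops to a single bond, and C6-C5 rises to a double bond. At the saddle point the reacting atoms C2, C6, C5, S9 and C7 form a ring of five atoms. In the product `[CH2:5]=[CH:6][C@H:2]([CH2:7][S:9]C)C(C)(C)C`, S9 bears no formal charge, C2 is a stereocentre bearing C7 as its new substituent, and C5 is a terminal methylene carbon. In the steps of this class one molecule passes through the saddle point; either barrier is a height above the reactant at its lowest located minimum; energies, harmonic frequencies and geometries are from B3LYP-D3(BJ)/def2-SVP, gas phase. To the electronic barrier is added the change in zero-point energy, the energy that a molecule's vibrations keep even at absolute zero. A correction of -0.6 kcal/mol leads from this step's barrier of 1.9 kcal/mol in electronic energy to 1.3 kcal/mol with zero-point energy. Counted over 67 of the class's steps, the correction has a median of -0.9 kcal/mol; the middle four fifths reach from -1.5 kcal/mol to -0.6 kcal/mol; the step told here lies at the upper end of that range. Once 0.9 kcal/mol was taken off, the electronic barrier came within the margin, 0.6 kcal/mol, of the barrier with zero-point energy in at least four of five counted steps; estimate a further step likewise. Here: 1.9 kcal/mol less 0.9 kcal/mol leaves 1.0 kcal/mol, against 1.3 kcal/mol computed: 0.3 kcal/mol apart, inside the margin.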